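Two bonds have to break and two have to form in `CC(C)(C)c1cc[c:8](=[O:2])[nH:7]n1.[OH2:6]>>CC(C)(C)c1cc[c:8]([OH:2])[n:7]n1.[OH2:6]`: H7-N7 and O6-H6 break, H7-O6 and O2-H6 form. As drawn, from left to right, this step is a tautomerisation by a 1,3-proton shift over one relay molecule. The water molecule enters with H6 on O6 and leaves with the former H7 on O6, while N7 of the six-membered ring gives up H7 and O2 takes up H6. C8-O2 drops to a single bond. O2 starts as a carbonyl oxygen on C8 and ends in a hydroxyl group, and the tert-butyl group on the far side of the ring stays untouched.

This step passes one saddle point, yet several numbers can be quoted as its barrier. How high is the climb in bare electronic energy? Where does each further kind of energy place it? From which zero is it counted?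

Throughout, energies are given in electronic energy at ωB97M-V/def2-TZVP//B3LYP-D3(BJ)/ma-def2-SVP (with p functions on hydrogen) in a conductor-like polarizable continuum model of water, unless something else is named, and a barrier is counted from the separated molecules; the geometries were optimised in that medium too. On that footing the calculation gives a barrier above the separated molecules, in electronic energy at ωB97M-V/def2-TZVP//B3LYP-D3(BJ)/ma-def2-SVP (with p functions on hydrogen) in a conductor-like polarizable continuum model of water that comes to 15.0 kcal/mol. Zero-point energy brings the next entry, a barrier above the separated molecules, in electronic energy with zero-point energy at ωB97M-V/def2-TZVP//B3LYP-D3(BJ)/ma-def2-SVP (with p functions on hydrogen) in a conductor-like polarizable continuum model of water that comes to 12.7 kcal/mol. Enthalpy comes after it, with a barrier above the separated molecules, in enthalpy at ωB97M-V/def2-TZVP//B3LYP-D3(BJ)/ma-def2-SVP (with p functions on hydrogen) in a conductor-like polarizable continuum model of water that comes to 11.4 kcal/mol.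

The free energy of activation is the Gibbs energy of the saddle point minus that of the starting point, with the thermal terms of both included. The harmonic treatment yields a barrier above the separated molecules, in free energy (harmonic, 1 atm) at ωB97M-V/def2-TZVP//B3LYP-D3(BJ)/ma-def2-SVP (with p functions on hydrogen) in a conductor-like polarizable continuum model of water that comes to 22.1 kcal/mol. The treatment of the low modes is another choice, and the scheme after Grimme yields a barrier above the separated molecules, in free energy (low modes after Grimme, 1 atm) at ωB97M-V/def2-TZVP//B3LYP-D3(BJ)/ma-def2-SVP (with p functions on hydrogen) in a conductor-like polarizable continuum model of water that comes to 22.5 kcal/mol. The standard state is one more choice, and the harmonic treatment now stands at a barrier above the separated molecules, in free energy (harmonic, 1 M) at ωB97M-V/def2-TZVP//B3LYP-D3(BJ)/ma-def2-SVP (with p functions on hydrogen) in a conductor-like polarizable continuum model of water that comes to 20.2 kcal/mol. With both choices made, the step has a barrier above the separated molecules, in free energy (low modes after Grimme, 1 M) at ωB97M-V/def2-TZVP//B3LYP-D3(BJ)/ma-def2-SVP (with p functions on hydrogen) in a conductor-like polarizable continuum model of water that comes to 20.6 kcal/mol.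

All of these numbers start from the separated molecules. The two partners can also meet and form a complex, and the count can begin there. That zero gives a barrier above the complex of the two partners, in electronic energy at ωB97M-V/def2-TZVP//B3LYP-D3(BJ)/ma-def2-SVP (with p functions on hydrogen) in a conductor-like polarizable continuum model of water that comes to 20.3 kcal/mol. In free energy the same zero gives a barrier above the complex of the two partners, in free energy (low modes after Grimme, 1 M) at ωB97M-V/def2-TZVP//B3LYP-D3(BJ)/ma-def2-SVP (with p functions on hydrogen) in a conductor-like polarizable continuum model of water that comes to 16.9 kcal/mol.

How far apart do the two zeros lie? Counted from the complex of the two partners the barrier in electronic energy at B3LYP-D3(BJ)/ma-def2-SVP (with p functions on hydrogen) in a conductor-like polarizable continuum model of water is 5.5 kcal/mol higher than counted from the separated molecules. One caution: in a basis of this size each partner borrows the other's basis functions once the two are close, which lowers the complex and the transition state by a few kcal/mol against the separated molecules (basis-set superposition).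

Where does the step lead? The path ends at `CC(C)(C)c1ccc(O)nn1` beside `O`. The calculation gives a reaction energy between the minima at the two ends of the path, in electronic energy at B3LYP-D3(BJ)/ma-def2-SVP (with p functions on hydrogen) in a conductor-like polarizable continuum model of water that comes to 9.5 kcal/mol. The step shows a reaction energy between the minima at the two ends of the path, in electronic energy at ωB97M-V/def2-TZVP//B3LYP-D3(BJ)/ma-def2-SVP (with p functions on hydrogen) in a conductor-like polarizable continuum model of water that comes to 7.7 kcal/mol.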